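Reading `COC(=O)[N-:2]/[N+:7](C)=[N:8]/C.FC[C:6]#[CH:1]>>COC(=O)[N:2]1[N:7](C)[N:8](C)[CH:1]=[C:6]1CF` for the bonds to be made and broken, the new ones are N8-C1 and N2-C6, and no bond is lost outright. The step drawn here, read from left to right, is a 1,3-dipolar cycloaddition of an azimine to an alkyne. The left side holds two molecules. The azimine `C/[N:8]=[N+:7](\C)[N-:2]C(=O)OC` is an open chain of three nitrogens. N2 at one end carries the negative charge and a methoxycarbonyl group. N7 in the middle carries the positive charge and a methyl group, and it is double-bonded to N8, which bears a second methyl group. The alkyne `[CH:1]#[C:6]CF` is a chain of three carbons: C1 at the end bears one hydrogen and is triple-bonded to C6, which bears the fluoromethyl group. The right side is one molecule, `COC(=O)[N:2]1[C:6](CF)=[CH:1][N:8](C)[N:7]1C`, a neutral ring of five atoms, three nitrogens and two carbons. In it, N8-N7 drops to a single bond, and C1-C6 is a double bond. The methylated end of the nitrogen chain is joined to the alkyne carbon with the hydrogen. The end with the methoxycarbonyl group is joined to the carbon with the fluoromethyl group. The energies are electronic, in the gas phase; the geometries come from B3LYP-D3(BJ)/def2-SVP and stay the same at both levels; each reaction energy is taken between the separate, relaxed molecules of the two sides. The reaction energy of this step is -63.8 kcal/mol at M06-2X/def2-TZVP, -66.0 kcal/mol at ωB97M-V/def2-TZVP: the reaction energy shifts by -2.2 kcal/mol. In this class, with 413 steps counted, the same change of level shifts the reaction energy by -2.8 kcal/mol in the median, by -3.7 kcal/mol to -1.8 kcal/mol in eight of ten; this step, one of those counted, lies inside that span. With a further step of this class in hand, take 2.8 kcal/mol off the value at M06-2X/def2-TZVP, and the result estimates that step's reaction energy at ωB97M-V/def2-TZVP, allowing 1.0 kcal/mol, as far as that span reaches from the median; the margin tells how well the one level can stand in for the other in this class, not how accurate either is. This step by the rule: -63.8 kcal/mol less 2.8 kcal/mol comes to -66.6 kcal/mol; at ωB97M-V/def2-TZVP the calculation gives -66.0 kcal/mol, 0.6 kcal/mol away, inside the margin.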